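In `COC(OC)[C@@H:9](C)/[CH:2]=[CH:4]\[CH:7]=[CH2:8]>>COC(OC)/[C:9](C)=[CH:2]\[CH:4]=[CH:7]/[CH3:8]`, the carbon C9 on the left bears four different groups: a methyl group, a dimethoxymethyl group, the hydrogen H9 and the vinylic carbon C2. As drawn, from left to right, this step is a [1,5]-sigmatropic hydrogen shift. The reactant is an open chain and holds no ring. Its four-carbon diene runs from C2 through C4 and C7 to the methylene end C8, which carries two hydrogens and no substituent. C2, C4 and C7 each carry one hydrogen. The double bond between C2 and C4 is drawn with C9 and C7 cis to each other, and the second double bond joins C7 and C8. The two methoxy groups stand on the carbon attached to C9, and the bonds of that group stay as drawn on both sides. The bonds of the methyl group on C9 stay as drawn too. Between the two sides, one bond breaks and one forms: H9-C9 breaks and H9-C8 forms, and H9 passes from one end of the five-carbon chain C9 to C8 to the other. Along that chain, C9-C2 rises to a double bond, C2-C4 drops to a single bond, C4-C7 rises to a double bond and C7-C8 drops to a single bond. In the product, C8 is a methyl group and C9 bears a methyl group, the dimethoxymethyl group and a double bond to C2, so the stereocentre of the reactant is gone. The new double bond at C9 is drawn with the dimethoxymethyl group cis to C4, and the new double bond between C4 and C7 with C2 and C8 cis. Barriers from the reactant at its lowest located minimum, in electronic energy, in the gas phase, on geometries optimised at B3LYP-D3(BJ)/def2-SVP. 34.6 kcal/mol at B3LYP-D3(BJ)/def2-SVP, 36.5 kcal/mol at B3LYP-D3(BJ)/def2-TZVP: this step's barrier moves by +1.9 kcal/mol between the two. That move has a median of +1.4 kcal/mol in its class (502 steps computed alike) and runs from +0.7 kcal/mol to +1.9 kcal/mol in eight of ten: this step lies at the upper edge of that span. A next step of this class computed alike: its barrier at B3LYP-D3(BJ)/def2-SVP plus the class's median, give or take 0.7 kcal/mol, is what to expect at B3LYP-D3(BJ)/def2-TZVP: it held in eight of ten or more of these steps. Tried on this step: 36.0 kcal/mol expected, 36.5 kcal/mol found at B3LYP-D3(BJ)/def2-TZVP: off by 0.5 kcal/mol, inside the allowance.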